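Which of the two reactants gives up charge at the transition state of this step, and how high does that transition state stand? The reaction as drawn is `[CH2:4]=[CH:9]Cn1c2ccccc2nc1N1CCNCC1.[C:5](#[N+:2][O-:1])C1CCCCC1>>c12n(C[C@H:9]3[CH2:4][C:5](C4CCCCC4)=[N:2][O:1]3)c(nc1cccc2)N1CCNCC1`. Read left to right, the step is a cycloaddition of a nitrile oxide to a terminal alkene. In the substrate the alkene is C4-C9. C4 is a terminal carbon carrying hydrogens alone, whereas C9 bears the methylene group that ties the alkene to a ring nitrogen of the fused bicyclic system, and that system also carries a six-membered ring with two nitrogens. In the cyclohexyl nitrile oxide a chain of three atoms runs from C5, which bears the cyclohexyl ring, through N2 to O1, with a formal positive charge on N2 and a formal negative charge on O1.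

Two bonds form, C4-C5 and C9-O1, and each joins an atom of one reactant to an atom of the other. Every atom of both reactants stays in the product, which carries a new five-membered ring holding one oxygen and one nitrogen. In the product C4-C9 is a single bond, and C5-N2, triple as drawn in the reactant, is a double bond. N2-O1 is drawn single on both sides, and the product shows no formal charges on N2 and O1. Energies and structures rest on a neural network potential, OrbMol v2. The potential imitates ωB97M-V with def2-TZVPD. Energies and geometries both carry a correction from a small network trained on similar steps at the potential's target DFT level.

How long are C4-C5 and C9-O1 in the transition structure? What bond orders do they carry there, and what do the bonds inside each reactant show at that point? The transition state has 2.18 Å for C4-C5 and 2.26 Å for C9-O1. The product has C4-C5 of length 1.51 Å in the path's last minimum and C9-O1 at 1.44 Å at the product end. Throughout, bond orders (Wiberg) and charges are those of GFN2-xTB. The two new bonds carry C4-C5 with a bond order of 0.26 at the saddle point and C9-O1 with a bond order of 0.19. Within the substrate, the alkene shows C4-C9 with a bond order of 1.70. Within the nitrile oxide, the two bonds of the chain show C5-N2 with a bond order of 2.12 and N2-O1 with a bond order of 1.35. Which reactant supplies the charge that moves between them? The substrate has given up electron density at the transition state, and the cyclohexyl nitrile oxide has taken up electron density at the transition state.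

The energy comes next. For the energies below, counting starts at the partners' complex, with gas-phase electronic energy. How high is the transition state, and where does the step finish? The step has an activation barrier of 18.2 kcal/mol. For the whole step the calculation gives an energy change of -45.1 kcal/mol from the first minimum to the last. Just one starting arrangement and conformer of the partners was followed.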